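A: On the ring of `[CH2:11]=[CH:10][CH2:1][O:8][c:4]1[cH:3][cH:7][cH:2]cc1OC(=O)OC`, O8 sits on C4 and carries the allyl group, whose atoms run C1, C10, C11. C3, next to C4, bears a hydrogen, and the ring carbon on the other side of C4 bears the carbonate group through its own oxygen.

B: And the step as drawn?

A: It is `COC(=O)Oc1c[cH:2][cH:7][cH:3][c:4]1[O:8][CH2:1][CH:10]=[CH2:11]>>COC(=O)OC1=C[CH:2]=[CH:7][C@H:3]([CH2:11][CH:10]=[CH2:1])[C:4]1=[O:8]`.

A: The step drawn here, read from left to right, is a Claisen-type [3,3]-sigmatropic rearrangement of an allyl vinyl or allyl aryl ether, sulfide or amine.

B: Which bonds have to change?

A: C3-C11 forms and O8-C1 breaks. C4-O8 rises to a double bond, and so does C1-C10, while C10-C11 drops to a single bond. C3 ends up tetrahedral, bearing its hydrogen and the new chain. In the calculation, six atoms form the ring at the saddle point, and it is a chair.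

B: What would one expect from the structures alone?

A: The forecaster reasoned that the ring would have to give up part of its benzene stabilization at the saddle point. That partial sacrifice should make for the barrier of a dearomatizing shift. The forecaster judged that the new carbonyl and the conjugated dienone system would narrowly outweigh the stabilization lost by the ring. The step was expected to run slightly downhill.

B: So how high is the climb?

A: What follows is electronic energy at ωB97M-V/def2-TZVP on geometries from B3LYP-D3(BJ)/def2-SVP in the gas phase, with each barrier counted from the reactant at its lowest located minimum, wherever nothing else is named. The calculation arrives at a barrier of 38.8 kcal/mol in electronic energy above the reactant at its lowest located minimum at ωB97M-V/def2-TZVP//B3LYP-D3(BJ)/def2-SVP in the gas phase. The blind forecast of 32.0 kcal/mol for the barrier in electronic energy above the reactant at its lowest located minimum at ωB97M-V/def2-TZVP//B3LYP-D3(BJ)/def2-SVP in the gas phase proved 6.8 kcal/mol too low.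

B: Is there a second zero?

A: Yes, and it comes with a barrier of 36.9 kcal/mol in electronic energy above the minimum at the reactant end of the path at ωB97M-V/def2-TZVP//B3LYP-D3(BJ)/def2-SVP in the gas phase.

B: What happens on the same geometries with other methods?

A: One set of structures, the saddle point and the minima on both sides as optimised at B3LYP-D3(BJ)/def2-SVP, gives a barrier in electronic energy above the reactant at its lowest located minimum in the gas phase of 31.8 kcal/mol at B3LYP-D3(BJ)/def2-SVP, 30.1 kcal/mol at B3LYP-D3(BJ)/def2-TZVP, 40.0 kcal/mol at M06-2X/6-31G(d), 40.2 kcal/mol at M06-2X/def2-TZVP and 38.8 kcal/mol at ωB97M-V/def2-TZVP.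

B: Take the geometry's own level as the reference. What does the bigger basis set do for the same functional?

A: Set against B3LYP-D3(BJ)/def2-SVP, B3LYP-D3(BJ)/def2-TZVP//B3LYP-D3(BJ)/def2-SVP lowers the barrier, counted from the reactant at its lowest located minimum, by 1.7 kcal/mol; both barriers are in electronic energy in the gas phase.

B: And the other functional, with its smaller basis set?

A: Set against B3LYP-D3(BJ)/def2-SVP, M06-2X/6-31G(d)//B3LYP-D3(BJ)/def2-SVP raises the barrier, counted from the reactant at its lowest located minimum, by 8.2 kcal/mol; both barriers are in electronic energy in the gas phase.

B: With its bigger one?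

A: Set against B3LYP-D3(BJ)/def2-SVP, M06-2X/def2-TZVP//B3LYP-D3(BJ)/def2-SVP raises the barrier, counted from the reactant at its lowest located minimum, by 8.4 kcal/mol; both barriers are in electronic energy in the gas phase.

B: Where does the step lead in the end?

A: The product stands at a reaction energy that comes to 8.6 kcal/mol in electronic energy between the reactant and the product, each at its lowest located minimum at ωB97M-V/def2-TZVP//B3LYP-D3(BJ)/def2-SVP in the gas phase. The blind forecast of -4.0 kcal/mol for the reaction energy in electronic energy between the reactant and the product, each at its lowest located minimum at ωB97M-V/def2-TZVP//B3LYP-D3(BJ)/def2-SVP in the gas phase proved 12.6 kcal/mol too low. The path has a reaction energy that comes to 8.3 kcal/mol in electronic energy between the minima at the two ends of the path at ωB97M-V/def2-TZVP//B3LYP-D3(BJ)/def2-SVP in the gas phase. The geometry's own level shows a reaction energy that comes to 8.9 kcal/mol in electronic energy between the minima at the two ends of the path at B3LYP-D3(BJ)/def2-SVP in the gas phase.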